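`O=[C:1]=[CH2:9].C[Si](C)(C)[C:4]#[CH:2]>>C[Si](C)(C)[C:4]1=[CH:2][C:1](=O)[CH2:9]1`

`O=[C:1]=[CH2:9].FC(F)[C:4]#[CH:2]>>O=[C:1]1[CH2:9][C:4](C(F)F)=[CH:2]1`

Read from left to right, both reactions drawn here are of one class: each is a [2+2] cycloaddition of a ketene with an alkyne to a cyclobutenone.

A single group differs: the trimethylsilyl member has a trimethylsilyl group on the alkyne carbon C4, and the difluoromethyl member has a difluoromethyl group there. The other alkyne carbon, C2, carries a hydrogen in both. The partner in both reactions is ketene, whose carbonyl carbon C1 is double-bonded to oxygen and to the methylene carbon C9. Two bonds form in each reaction: C9-C4 links the methylene carbon to the alkyne carbon that bears the group, and C1-C2 links the carbonyl carbon to the alkyne carbon that bears hydrogen. C9-C1 drops to a single bond, and C2-C4 drops to a double bond. The changed group sits directly on C4, an atom that gains a bond. Each product is a cyclobutenone, a four-membered ring of C1, C2, C4 and C9, with the carbonyl oxygen on C1.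

Either member's barrier starts from the separated molecules; two barriers that lie 1.0 kcal/mol or less apart count as too close to call; every barrier below is computed at B3LYP-D3(BJ)/def2-SVP in the gas phase; the geometries come from B3LYP-D3(BJ)/def2-SVP for both kinds of energy, the harmonic frequencies from the same level; 298.15 K and 1 atm, ideal gas, are the conditions of the free energies; the free energy, unlike the electronic energy, counts that two separate molecules give up free motion to reach one saddle point.

The barriers in electronic energy are 20.3 kcal/mol for the trimethylsilyl member and 25.9 kcal/mol for the difluoromethyl member: the two lie 5.6 kcal/mol apart, and the trimethylsilyl member has the lower barrier.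

In free energy one finds a barrier of 32.7 kcal/mol for the trimethylsilyl member and of 38.2 kcal/mol for the difluoromethyl member; the gap is 5.5 kcal/mol, and the lower barrier is the trimethylsilyl member's.

The change from electronic energy to free energy moves the trimethylsilyl member's barrier by +12.4 kcal/mol and the difluoromethyl member's by +12.3 kcal/mol; the difluoromethyl member's barrier less the trimethylsilyl member's makes a gap of +5.6 kcal/mol before the change and of +5.5 kcal/mol after, a move of 0.1 kcal/mol.

Taking the counted pairs of the class together, 66 pairs of 59 reactions, the same change of the kind of energy moves a barrier by 11.6 kcal/mol in the median and a pair's gap by 1.0 kcal/mol, sizes without sign; eight of ten gaps move by 1.9 kcal/mol or less; 57 of the pairs have a gap that is called in electronic energy: in free energy the order is kept in 51 of these, turned round in none and too close to call in 6; this pair is one of those counted.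

For a further pair of this class, the gap in free energy is estimated as the gap in electronic energy, plus or minus 1.9 kcal/mol in eight cases of ten; a single barrier is another matter: its median move, 11.6 kcal/mol, is at least twice the gap's, 1.0 kcal/mol; the 1.9 kcal/mol comes from the spread of the gaps' moves and says nothing of the error of the harmonic treatment.

Here the gap moves by 0.1 kcal/mol, which is within the allowance of 1.9 kcal/mol; the pair's order holds: the trimethylsilyl member has the lower barrier in electronic energy and in free energy.

How often such an estimate holds was counted on some computed cases of the class; for further cases it may hold less often.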